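In `C1C[CH:7]1[C:2]#[N:1]>>C1C[CH:7]1[N+:1]#[C-:2]`, a cyano group sits on C7, a ring carbon of a cyclopropane, and the atom of that group attached to the ring is its carbon, C2. A class here gathers steps in which the same bonds change; in this step a carbon-nitrogen bond forms and a carbon-carbon bond breaks; its fellow members are steps that start from one molecule, from two public data sets, recomputed here. The class takes in which changing bonds share an atom and leaves out all else in a structure; in size the members go up to 10 non-hydrogen atoms. The reactant is cyclopropanecarbonitrile, a carbocycle of three atoms made up of two methylene groups and the methine carbon C7. C7 bears one hydrogen, its two ring neighbours and C2. C2 has two neighbours, C7 and N1, and is joined to N1 by a triple bond. N1 is the terminal atom of the chain C7, C2, N1, two bonds away from C7 as drawn, and every atom of the reactant is formally neutral. The two changing bonds share C7: C2-C7 breaks, and N1-C7 forms. The point of attachment of the cyano unit passes from its carbon end to its nitrogen end. The product is isocyanocyclopropane, and what is new in it is the N1-C7 bond. C7 now bears nitrogen as its substituent, N1 bears C7 and C2 with a formal positive charge, and C2 is the terminal atom with a formal negative charge. On geometries from B3LYP-D3(BJ)/def2-SVP throughout: electronic energies in the gas phase, with barriers from the minimum at the reactant end of the path. This step's barrier is 62.3 kcal/mol at M06-2X/def2-TZVP and 61.4 kcal/mol at ωB97M-V/def2-TZVP: it moves by -0.9 kcal/mol. Among the 297 steps of its class computed alike the median move is -0.6 kcal/mol; between -1.4 kcal/mol and +2.3 kcal/mol lie eight of ten: this step lies inside that span. The class's median move, -0.6 kcal/mol, is smaller than the allowance, so it is the allowance that counts; for a next step computed alike expect the barrier at ωB97M-V/def2-TZVP within 2.9 kcal/mol of its barrier at M06-2X/def2-TZVP plus the class's median: of the steps counted, eight of ten or more bear that out. If nothing is added, this step's barrier at M06-2X/def2-TZVP is 0.9 kcal/mol off the one at ωB97M-V/def2-TZVP; the sum with the median, 61.7 kcal/mol, is 0.3 kcal/mol off, within the allowance. This step belongs to the 297 steps counted.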